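`O=[c:6]1[o:2][c:5](C2OCCO2)[n:3][s:4]1>>O=[C:6]=[O:2].C1COC([C:5]#[N+:3][S-:4])O1`

`O=[c:6]1[o:2][c:5](-c2ccc(Cl)cc2)[n:3][s:4]1>>O=[C:6]=[O:2].Clc1ccc([C:5]#[N+:3][S-:4])cc1`

The pair shown is made of two reactions of a single class: from left to right as drawn, a loss of carbon dioxide from a 1,3,4-oxathiazol-2-one to a nitrile sulfide each time.

In both reactions the left-hand side is a single molecule built on a five-membered ring that carries an exocyclic carbonyl oxygen. The ring atoms run C6, O2, C5, N3, S4 and back to C6, and the carbonyl oxygen stands on C6. The right-hand side of each reaction holds two molecules: carbon dioxide, made up of C6, O2 and the carbonyl oxygen, and a nitrile sulfide, whose chain runs C5, N3, S4, with a formal positive charge on N3 and a formal negative charge on S4. The bonds C5-O2 and S4-C6 are gone on the right-hand side, and the ring is gone with them. There, C6-O2 is a double bond and C5-N3 a triple bond. The one group changed from member to member sits on C5, an atom whose bonds change, on each side of the reaction. In the 1,3-dioxolan-2-yl member that group is a saturated five-membered ring of three carbons and two oxygens, attached through the carbon between the two oxygens. In the 4-chlorophenyl member it is a benzene ring, and its chlorine sits on the ring carbon opposite the point of attachment, away from the reacting atoms.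

The level B3LYP-D3(BJ)/def2-SVP and electronic energy are common to the four reaction energies; reactants and products keep their gas-phase structures, and the solvent model is applied to these in a single-point calculation; both reaction energies are defined alike: the difference between the separate, relaxed molecules of the two sides, with the left-hand side subtracted; two reaction energies within 1.0 kcal/mol of each other are too close to call; otherwise the more negative one is named as the lower. In the gas phase the reaction energy of the 1,3-dioxolan-2-yl member is 17.4 kcal/mol and that of the 4-chlorophenyl member 14.8 kcal/mol, so that the 4-chlorophenyl member lies 2.6 kcal/mol lower. In a conductor-like polarizable continuum model of acetonitrile, 14.7 kcal/mol is computed as the reaction energy of the 1,3-dioxolan-2-yl member, 12.4 kcal/mol as that of the 4-chlorophenyl member, so that the 4-chlorophenyl member lies 2.3 kcal/mol lower. The difference, the 4-chlorophenyl member's reaction energy less the 1,3-dioxolan-2-yl member's, is what a formal exchange would cost or give: the 4-chlorophenyl member's reaction forwards together with the 1,3-dioxolan-2-yl member's backwards. The shifts from the gas phase to the conductor-like model of acetonitrile are -2.7 kcal/mol (the 1,3-dioxolan-2-yl member) and -2.4 kcal/mol (the 4-chlorophenyl member); the difference reads -2.6 kcal/mol in the gas phase and -2.3 kcal/mol in the conductor-like model of acetonitrile and so changes by 0.3 kcal/mol. In this class, where 189 pairs of 157 reactions are counted, 0.3 kcal/mol is the median size of a difference's change, 2.4 kcal/mol that of a reaction energy's shift; in eight pairs out of ten the change is 0.8 kcal/mol or less; ranking is possible in the gas phase for 50 pairs: in the conductor-like model of acetonitrile the ranking comes out the same in 33, opposite in none, too close to call in 17; that count includes this pair. On a further pair from this class, carry the difference in the gas phase over unchanged; eight times out of ten the difference in the conductor-like model of acetonitrile lies within 0.8 kcal/mol of that; the lower member stays the lower in 33 of 50 pairs that can be ranked; for a single reaction energy the median shift is 2.4 kcal/mol, two times the difference's 0.3 kcal/mol or more; the accuracy of the continuum model is not what these counts test. The rule, applied to this pair, misses by 0.3 kcal/mol, within the 0.8 kcal/mol allowed; the ranking is the same both times: the 4-chlorophenyl member lies lower in the gas phase and in the conductor-like model of acetonitrile.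

How often such an estimate holds was counted on some computed cases of the class; for further cases it may hold less often.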